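What has to be known first? Only what sits on the reacting atoms of `CO[c:6]1o[cH:4][cH:5][cH:1]1` and `CCOC(=O)C[CH:2]=[O:7]`. C6 of the five-membered ring bears the methoxy group and is bonded to the ring oxygen. C4 bears a hydrogen and is bonded to that same ring oxygen. C2 is the aldehyde carbon, double-bonded to O7, and a methylene group links it to the ester group.

The change as drawn is `CO[c:6]1o[cH:4][cH:5][cH:1]1.CCOC(=O)C[CH:2]=[O:7]>>CCOC(=O)C[C@@H:2]1[C@@H:4]2O[C@@:6](OC)([CH:1]=[CH:5]2)[O:7]1`. As drawn, from left to right, this step is a hetero-Diels-Alder reaction of a diene with a heterodienophile. Two bonds form, C4-C2 and C6-O7. C2-O7 drops to a single bond, C4-C5 and C1-C6 drop to single bonds, and C5-C1 rises to a double bond.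

What could be said from the drawing alone? From the structures one would expect the methoxy group on C6 to push electron density through the ring to C4. The forecaster reasoned that C2 should be the electrophilic end of the aldehyde. It reasoned that C6 would take on cationic character stabilised by its methoxy group. That stabilisation should make the climb easier than for a ring lacking the methoxy group. The forecaster argued that the ring and the carbonyl group would both pay a cost, and that two new sigma bonds and three oxygens on C6 would repay it with a net release of energy.

Before any number can be trusted, its terms must be fixed. Unless something else is named, barriers are counted from the separated molecules and given in electronic energy, in the gas phase, at ωB97M-V/def2-TZVP//B3LYP-D3(BJ)/def2-SVP. For this saddle point the calculation arrives at a barrier that comes to 13.2 kcal/mol in electronic energy above the separated molecules at ωB97M-V/def2-TZVP//B3LYP-D3(BJ)/def2-SVP in the gas phase. On the height of the saddle point, the blind forecast of 18.0 kcal/mol for the barrier in electronic energy above the separated molecules at ωB97M-V/def2-TZVP//B3LYP-D3(BJ)/def2-SVP in the gas phase proved 4.8 kcal/mol too high.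

Is one number enough? Suppose the two molecules have already met. The step then faces a barrier that comes to 17.6 kcal/mol in electronic energy above the complex of the two partners at ωB97M-V/def2-TZVP//B3LYP-D3(BJ)/def2-SVP in the gas phase. How far apart do the two zeros lie on the geometry's own level? Counted from the complex of the two partners the barrier in electronic energy at B3LYP-D3(BJ)/def2-SVP in the gas phase is 8.5 kcal/mol higher than counted from the separated molecules. The depth of the complex is no sharp number here: in a double-zeta basis close partners borrow each other's basis functions, and that lowers both the complex and the transition state by a few kcal/mol against the separated molecules.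

And how much hangs on the method, with the geometries left alone? With the saddle point and the minima on both sides kept as optimised at B3LYP-D3(BJ)/def2-SVP, the barrier in electronic energy above the separated molecules in the gas phase comes to 9.3 kcal/mol at B3LYP-D3(BJ)/def2-SVP, 9.9 kcal/mol at M06-2X/6-31G(d), 6.7 kcal/mol at PBE0-D3(BJ)/def2-SVP, 11.1 kcal/mol at PBE0-D3(BJ)/def2-TZVP and 13.2 kcal/mol at ωB97M-V/def2-TZVP. Each entry can be checked against the first. To begin, set against B3LYP-D3(BJ)/def2-SVP, M06-2X/6-31G(d)//B3LYP-D3(BJ)/def2-SVP moves the barrier, counted from the separated molecules, by 0.6 kcal/mol: the two values count as about the same; both barriers are in electronic energy in the gas phase. Next in that row, set against B3LYP-D3(BJ)/def2-SVP, PBE0-D3(BJ)/def2-SVP//B3LYP-D3(BJ)/def2-SVP lowers the barrier, counted from the separated molecules, by 2.6 kcal/mol; both barriers are in electronic energy in the gas phase. For the third comparison, set against B3LYP-D3(BJ)/def2-SVP, PBE0-D3(BJ)/def2-TZVP//B3LYP-D3(BJ)/def2-SVP raises the barrier, counted from the separated molecules, by 1.8 kcal/mol; both barriers are in electronic energy in the gas phase.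

Where does the step lead? The path closes on a -4.8 kcal/mol reaction energy in electronic energy between the minima at the two ends of the path at ωB97M-V/def2-TZVP//B3LYP-D3(BJ)/def2-SVP in the gas phase. The same two minima also give a 2.4 kcal/mol reaction energy in electronic energy between the minima at the two ends of the path at B3LYP-D3(BJ)/def2-SVP in the gas phase. The step also has a -9.1 kcal/mol reaction energy in electronic energy between the separate, relaxed molecules of the two sides at ωB97M-V/def2-TZVP//B3LYP-D3(BJ)/def2-SVP in the gas phase. The blind forecast of -9.0 kcal/mol for the reaction energy in electronic energy between the separate, relaxed molecules of the two sides at ωB97M-V/def2-TZVP//B3LYP-D3(BJ)/def2-SVP in the gas phase proved 0.1 kcal/mol too high, which counts as a hit.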